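`N#C[C:5]#[N+:3][O-:1].C[C:9](C)=[CH:2]C#N`

Two bonds have to be made here: C5-C2 forms and O1-C9 forms. No bond of either partner is broken outright. The partners are `N#C[C:5]#[N+:3][O-:1]`, which carries a cyano group on C5 and a formal negative charge on O1, and the alkene `C[C:9](C)=[CH:2]C#N`, with two methyl groups on C9 and a cyano group on C2. As drawn, C5-N3 drops to a double bond and C2-C9 drops to a single bond. The product is `C[C:9]1(C)[O:1][N:3]=[C:5](C#N)[C@@H:2]1C#N`, a ring of five atoms as drawn, with O1 joined to the carbon that bears the two methyl groups and C5 joined to the carbon that bears the cyano group.

At the saddle point the reacting atoms form a ring of five atoms. That structure, and the minima on both sides of it, were optimised at B3LYP-D3(BJ)/def2-SVP; each further level is an energy evaluation on those same structures.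

A chemist who plans with such a barrier has two plain questions. How high is the climb from the free partners? And by how much does the answer differ when the level named beside it is another one?

A word on conventions comes before any energy: what follows is electronic energy at B3LYP-D3(BJ)/def2-SVP in the gas phase wherever nothing else is named, with each barrier counted from the separated molecules.

The differences come before the barriers, and the order keeps to one family of levels before it turns to the next. For the level that is closest in name to the geometry's own, in electronic energy in the gas phase, the change from B3LYP-D3(BJ)/def2-SVP to B3LYP/6-31G(d)//B3LYP-D3(BJ)/def2-SVP raises the barrier, counted from the separated molecules, by 5.4 kcal/mol. With the triple-zeta basis set, in electronic energy in the gas phase, the change from B3LYP-D3(BJ)/def2-SVP to B3LYP-D3(BJ)/def2-TZVP//B3LYP-D3(BJ)/def2-SVP raises the barrier, counted from the separated molecules, by 2.1 kcal/mol. On to the next name: in electronic energy in the gas phase, the change from B3LYP-D3(BJ)/def2-SVP to M06-2X/def2-TZVP//B3LYP-D3(BJ)/def2-SVP raises the barrier, counted from the separated molecules, by 6.6 kcal/mol. For the remaining level, in electronic energy in the gas phase, the change from B3LYP-D3(BJ)/def2-SVP to ωB97X-D/def2-TZVP//B3LYP-D3(BJ)/def2-SVP raises the barrier, counted from the separated molecules, by 6.0 kcal/mol.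

Now the heights themselves, in the same order of levels: with the saddle point and the minima on both sides kept as optimised at B3LYP-D3(BJ)/def2-SVP, the barrier in electronic energy above the separated molecules in the gas phase comes to 12.0 kcal/mol at B3LYP-D3(BJ)/def2-SVP, 17.4 kcal/mol at B3LYP/6-31G(d), 14.1 kcal/mol at B3LYP-D3(BJ)/def2-TZVP, 18.6 kcal/mol at M06-2X/def2-TZVP and 18.0 kcal/mol at ωB97X-D/def2-TZVP.

What does the ring closure give back once both new bonds are made? At the geometry's own level the calculation finds a -34.3 kcal/mol reaction energy in electronic energy between the separate, relaxed molecules of the two sides at B3LYP-D3(BJ)/def2-SVP in the gas phase. The single point beside it has a -31.3 kcal/mol reaction energy in electronic energy between the separate, relaxed molecules of the two sides at B3LYP/6-31G(d)//B3LYP-D3(BJ)/def2-SVP in the gas phase. Next stands a -31.0 kcal/mol reaction energy in electronic energy between the separate, relaxed molecules of the two sides at B3LYP-D3(BJ)/def2-TZVP//B3LYP-D3(BJ)/def2-SVP in the gas phase. Then comes a -40.8 kcal/mol reaction energy in electronic energy between the separate, relaxed molecules of the two sides at M06-2X/def2-TZVP//B3LYP-D3(BJ)/def2-SVP in the gas phase. The list closes with a -39.2 kcal/mol reaction energy in electronic energy between the separate, relaxed molecules of the two sides at ωB97X-D/def2-TZVP//B3LYP-D3(BJ)/def2-SVP in the gas phase.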